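Question: starting from the two reactants, which bonds change in `FC(F)[C:2]#[N+:7][S-:9].C[C:8]1=[CH:5]CCCC1=O>>C[C@@:8]12C(=O)CCC[C@@H:5]1[S:9][N:7]=[C:2]2C(F)F`, how high is the barrier, and how does the step run along its path?

At the reactant end of the path stand two separate molecules. One of them, `FC(F)[C:2]#[N+:7][S-:9]`, has a chain of three heavy atoms, C2, N7 and S9. C2 carries the difluoromethyl group and is triply bonded to N7, N7 bears a positive formal charge, and S9, at the other end of the chain, bears a negative one. The other molecule, `C[C:8]1=[CH:5]CCCC1=O`, is a six-membered ring with one ketone group. C8 carries the methyl group and is doubly bonded to C5, C8 is also joined to the carbonyl carbon, and C5 bears one hydrogen.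

The ends of the chain are C2 and S9, and the ends of the ring double bond are C8 and C5. C2 meets C8 and S9 meets C5, so a ring closes. Two bonds form, C2-C8 and S9-C5. C2-N7 drops to a double bond, and C8-C5 drops to a single bond. The drawn product, `C[C@@:8]12C(=O)CCC[C@@H:5]1[S:9][N:7]=[C:2]2C(F)F`, holds a five-membered ring fused to the six-membered one.

The step drawn here, read from left to right, is a 1,3-dipolar cycloaddition of a nitrile sulfide to an alkene.

What stays open is the energy this step costs and how these changes are spread along the path. For the energies, unless something else is named, an energy here is an electronic energy at B3LYP-D3(BJ)/def2-SVP in the gas phase, and a barrier is counted from the complex of the two partners. For the bonds, bond orders are Wiberg bond orders in the IAO basis.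

Where does the transition state lie? The transition state comes at 40% of the stretch of the path in which the bonds change. The atoms to look at there are C2 and C8, and S9 and C5: 40% into the stretch of the path in which the bonds change, the electronic energy at B3LYP-D3(BJ)/def2-SVP in the gas phase stands at 11.8 kcal/mol above the complex of the two partners; C2-C8 is 2.28 Å long (bond order 0.26), S9-C5 is 2.63 Å long (0.31).

How high is the barrier? The calculation gives an 11.8 kcal/mol barrier in electronic energy above the complex of the two partners at B3LYP-D3(BJ)/def2-SVP in the gas phase, and beside it stands a 13.4 kcal/mol barrier in electronic energy above the complex of the two partners at ωB97M-V/def2-TZVP//B3LYP-D3(BJ)/def2-SVP in the gas phase.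

How far have the bond changes come at the saddle point? Judged by how far the bond changes have come, the transition state is early.

Do the two new bonds change together or one after the other? C2-C8 is half changed at 56% of the stretch of the path in which the bonds change, and S9-C5 is half changed at 53% of that stretch. The path runs in one stage.

Beyond the saddle point, C2, C8, S9 and C5 are again the atoms to look at: 98% into the stretch of the path in which the bonds change, the electronic energy at B3LYP-D3(BJ)/def2-SVP in the gas phase stands at 21.2 kcal/mol below the complex of the two partners; C2-C8 is 1.60 Å long (bond order 0.90), S9-C5 is 2.07 Å long (0.87).

The point at 98% of that stretch is not the path's end: its energy stands 8.3 kcal/mol above the minimum at the product end of the path. The whole step has a reaction energy of -29.5 kcal/mol in electronic energy between the minima at the two ends of the path at B3LYP-D3(BJ)/def2-SVP in the gas phase. For steps of this kind the more reliable ωB97M-V/def2-TZVP puts the reaction energy about 10 kcal/mol lower than B3LYP-D3(BJ)/def2-SVP does, which would make it about -40 kcal/mol for this step.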